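`C[C@H:3]1[CH:5]=[C:7](c2cccc(Cl)c2)[CH2:4][S:1]1(=O)=O`

The bonds to be made and broken here all lie among S1, C3, C4, C5 and C7 in `C[C@H:3]1[CH:5]=[C:7](c2cccc(Cl)c2)[CH2:4][S:1]1(=O)=O>>C/[CH:3]=[CH:5]/[C:7](c1cccc(Cl)c1)=[CH2:4].O=[S:1]=O`. As drawn, from left to right, this step is a cheletropic loss of sulfur dioxide from a 3-sulfolene to a diene.

The starting material, `C[C@H:3]1[CH:5]=[C:7](c2cccc(Cl)c2)[CH2:4][S:1]1(=O)=O`, is a five-membered ring of S1, C3, C5, C7 and C4. S1 carries two oxygens, each drawn with a double bond, and its two ring neighbours are C3 and C4. Those two carbons differ: C3 bears a methyl group and one hydrogen and is the one stereocentre drawn in the molecule, while C4 is a methylene with two hydrogens. On the far side of the ring, the double bond joins C5 and C7. C5 bears one hydrogen, and C7 bears an aryl ring with chlorine at the meta position.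

Every carbon-carbon connection of the product is already present in this ring. C3-S1 breaks and C4-S1 breaks, and S1 leaves with both its oxygens as sulfur dioxide, `O=S=O`. Along the carbon chain, C5-C7 drops to a single bond, C3-C5 rises to a double bond and C7-C4 rises to a double bond. The methyl group, the aryl ring and its chlorine take no part in these changes.

What is new in the diene `[CH2:4]=[C:7](/[CH:5]=[CH:3]/C)c1cccc(Cl)c1` is its open chain with two double bonds. The C3-C5 double bond is drawn trans, C3 now bears the methyl group and one hydrogen with its stereocentre gone, and C4 is a terminal methylene on the aryl-bearing C7.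

Counted from the reactant at its lowest located minimum: electronic energies, gas phase, geometries from B3LYP-D3(BJ)/def2-SVP throughout. +3.6 kcal/mol: by so much this step's barrier moves from B3LYP-D3(BJ)/def2-SVP, 19.7 kcal/mol, to B3LYP-D3(BJ)/def2-TZVP, 23.3 kcal/mol. That move has a median of +5.2 kcal/mol in its class (477 steps computed alike) and runs from +3.7 kcal/mol to +6.3 kcal/mol in eight of ten: this step lies under the lower end of that span. In eight of ten or more of these steps the class's median, added to the barrier at B3LYP-D3(BJ)/def2-SVP, gave the barrier at B3LYP-D3(BJ)/def2-TZVP to within 1.5 kcal/mol: on a next step of the class computed alike allow for that much. On this step itself 19.7 kcal/mol with the median added gives 24.9 kcal/mol, 1.6 kcal/mol from the 23.3 kcal/mol at B3LYP-D3(BJ)/def2-TZVP: outside that allowance. With the geometries unchanged, a better level, ωB97M-V/def2-TZVP, gives this step a barrier of 32.4 kcal/mol.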